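Look at what sits around the reacting atoms in `C/[CH:1]=[CH:6]/[CH2:9][B:3](Cl)Cl>>C[C@@H:1]([CH:6]=[CH2:9])[B:3](Cl)Cl`. On the left, C1 carries a methyl group and one hydrogen and is joined by its double bond to C6. C6 carries one hydrogen and links to C9, a methylene carbon. C9 is bonded to B3, and B3 bears two chlorine atoms. The double bond is drawn trans: the methyl group on C1 and the carbon C9 on C6 stand on opposite sides of it. The reactant `C/C=C/CB(Cl)Cl` is a chain of four carbons with boron on its end carbon.

On the right, `[CH2:9]=[CH:6][C@H:1](C)[B:3](Cl)Cl` has the same atoms in a new arrangement. B3 keeps its two chlorine atoms and stands on C1. C1 carries four different groups: the methyl group, a hydrogen, B3 and C6, and the drawing gives it a defined configuration. C6 and C9 make up a vinyl group, with C9 as a methylene end.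

The step drawn here, read from left to right, is a 1,3-borotropic shift of an allylboron compound.

Four bonds change, and each can be found by laying the two drawings side by side. B3-C1 forms. B3-C9 breaks. C9-C6 rises to a double bond. C6-C1 drops to a single bond. The three carbons C1, C6 and C9 make up the unit that carries the change, and boron goes from one end of that unit to the other. The two ends differ as drawn: C1 bears the methyl group, and C9 bears two hydrogens. Boron leaves a methylene carbon and arrives at a carbon that carries a methyl group. The alkene is internal in the reactant and terminal in the product. Each carbon keeps its hydrogens: C1 has one on both sides, C6 has one on both sides, and C9 has two on both sides. The methyl carbon stands outside the change, attached to C1 on both sides. Neither chlorine takes part in any bond change.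

Energies are electronic, at B3LYP-D3(BJ)/def2-SVP in the gas phase, counted from the minimum at the reactant end of the path; how far a bond has come means the share made of its change in Wiberg bond order between the path's two ends. 24.4 kcal/mol up to the saddle point, +3.2 kcal/mol from end to end of the path. The saddle point in numbers: B3-C1 1.75 Å (bond order 0.64) and B3-C9 1.86 Å (bond order 0.56).

The 142 steps of its class, computed alike, have a median of 54% for how far the two forming and breaking bonds have come at the saddle point, and eight of ten lie between 50% and 59%; here it is 55% on the mean: this step lies inside that span. Halved at the median of their reaction energies, +4.5 kcal/mol, these steps show a median of 52% at the saddle points of the less uphill half and of 54% in the other half: in this class the bonds have come less far at the saddle points of the less uphill steps; this step is of the less uphill half. Its class beside two others computed alike, in the order of their median reaction energies; each gives that median and the median of how far the bonds have come at the saddle points: 231 steps of the kind a diimide reduction of an alkene: -71.4 kcal/mol, 21%; 60 steps of the kind a 1,3-dipolar cycloaddition of a diazo compound to an imine: -14.4 kcal/mol, 38%; this step's own class, 142 steps: +4.5 kcal/mol, 54%. Eight of ten or more of the steps of this step's class keep within 5 points of its median; allow for as much on a next step of the class; less far the less uphill that next step is.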